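Start with what is drawn: `c1(Nc2ccccc2)nc(nc2c1[nH:5][c:2](=[O:7])c(=O)n2Cc1ccc(O)cc1)SCCC.[OH2:3]>>CCCSc1nc2n(Cc3ccc(O)cc3)c([c:2]([OH:7])[n:5]c2c(n1)Nc1ccccc1)=O.[OH2:3]`. The substrate is two fused six-membered rings. One is a pyrimidine ring with a propylthio group and an anilino group on it; the other holds two carbonyl groups side by side and a nitrogen with a hydroxybenzyl group. On the left, N5 carries H5, C2 next to it carries O7 as a carbonyl oxygen, and the water has O3 bonded to H3. On the right, O7 carries the former H3, N5 has lost its hydrogen, and the water has O3 bonded to the former H5. Between the two sides O7-H3 and H5-O3 form, N5-H5 and H3-O3 break, C2-O7 becomes single and N5-C2 becomes double.

The change drawn is a proton shift from a nitrogen to the oxygen of the carbonyl group beside it, with water carrying the proton.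

The forecaster was given the drawings, the bonds that change, the method and what was asked, and no number. The forecaster pictured the water bridging the amide unit and taking H5 from N5 while handing H3 to O7. The forecaster reasoned that one water would make this far easier than a bare four-centre shift. It reasoned that water-assisted amide shifts should give the electronic barrier, and that zero-point loss from the two stretching hydrogens would lower it. It thought the entropy change should be small since the partners would be associated beforehand. The forecaster guessed a free-energy barrier from these terms.

For the geometry the forecaster expected an uphill reaction and a late transition state on the oxygen side. The forecaster thought the neighbouring second carbonyl group would make O7 a poorer base. It reasoned that weakly basic O7 would need substantial proton transfer to relieve the charge separation. The forecaster expected H3 to be nearly shared and slightly closer to O7 than to O3. The forecaster guessed a length for O7-H3 and one for H3-O3 from this picture.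

Now the calculation. The structures and energies stem from a neural network potential, OrbMol v2. The potential imitates ωB97M-V/def2-TZVPD. A small network taught on like steps at the potential's target DFT level adjusted the electronic energies and left the geometries unchanged. The scale is gas-phase free energy (298 K and 1 atm, low modes treated after Grimme), from the complex of the two partners.

The step comes out with a 13.7 kcal/mol barrier. The blind forecast of 17.0 kcal/mol for the barrier came out 3.3 kcal/mol too high. The step also carries a 1.0 kcal/mol reaction energy between the two end minima, with the products together as one complex. Just one starting arrangement and conformer of the partners was followed.

Geometry next. The reactant side has N5-H5 measuring 1.02 Å at the start of the path and an H3-O3 distance of 0.98 Å at the path's reactant end. The product side has an O7-H3 length of 0.98 Å at the path's end and an H5-O3 distance of 0.97 Å in the path's last minimum.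

For the saddle point itself, the bond orders are Wiberg's, computed with GFN2-xTB. Around C2 the saddle point has N5-C2 with a bond order of 1.41 at the saddle and C2-O7 with a bond order of 1.40. Around H5 it has N5-H5 with a bond order of 0.45 and H5-O3 with a bond order of 0.42. Around H3 it has H3-O3 with a bond order of 0.45 and O7-H3 with a bond order of 0.39.

Lengths at the saddle point, H5 to begin with: the optimised structure has N5-H5 measuring 1.25 Å in the transition structure and an H5-O3 distance of 1.24 Å in the transition state. On the O7 side of H3 there is an O7-H3 distance of 1.23 Å at the transition state. The guess of 1.18 Å for O7-H3 proved 0.05 Å too short. On the O3 side of H3 there is an H3-O3 distance of 1.21 Å at the saddle point. The guess of 1.25 Å for H3-O3 lay 0.04 Å too long. The correction enters the electronic energy only, and the thermal terms are the potential's own.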